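`O=c1o[cH:4][cH:9][cH:8][cH:5]1.CC(=O)[C:7](C)=[CH2:2]`

Bonds to make in this step: C5-C2 and C4-C7, in `O=c1o[cH:4][cH:9][cH:8][cH:5]1.CC(=O)[C:7](C)=[CH2:2]>>CC(=O)[C@:7]1(C)[C@H:4]2OC(=O)[C@H:5]([CH:8]=[CH:9]2)[CH2:2]1`. The step drawn here, read from left to right, is a Diels-Alder reaction of a 2-pyrone with an alkene. Two bonds form, and none breaks outright. The pyrone `O=c1[cH:5][cH:8][cH:9][cH:4]o1` is a six-membered ring of one ring oxygen, one carbonyl carbon and four further carbons, which run C4, C9, C8, C5. C4 bears the ring oxygen and a hydrogen; C5 bears the carbonyl carbon and a hydrogen. The alkene `[CH2:2]=[C:7](C)C(C)=O` has C2 as its methylene end, and C7 carries a methyl group and an acetyl group. C9-C4 and C5-C8 each drop to a single bond, C8-C9 rises to a double bond, and C2-C7 drops to a single bond. The product `CC(=O)[C@@:7]1(C)[CH2:2][C@H:5]2[CH:8]=[CH:9][C@@H:4]1OC2=O` is bicyclic: a new six-membered carbon ring, C4, C7, C2, C5, C8, C9, is bridged across C4 and C5 by the ring oxygen and the carbonyl carbon. C7 is now quaternary, C2 is a methylene link between C5 and C7, and C4 and C5 are bridgehead carbons with one hydrogen each. Gas phase, electronic energies, barriers from the separated molecules; the geometries come from B3LYP-D3(BJ)/def2-SVP. This step's barrier reads 13.3 kcal/mol at B3LYP-D3(BJ)/def2-SVP and 18.1 kcal/mol at B3LYP-D3(BJ)/def2-TZVP, a move by +4.8 kcal/mol. Its class, 180 steps computed alike, has a median of +4.8 kcal/mol for that change, with eight of ten from +4.0 kcal/mol to +6.1 kcal/mol: this step lies inside that span. With the median of the class added, the barrier at B3LYP-D3(BJ)/def2-SVP met the one at B3LYP-D3(BJ)/def2-TZVP within 1.3 kcal/mol in eight of ten or more of the counted steps; the same sum and allowance serve for a next step computed alike. This step itself: 13.3 kcal/mol at B3LYP-D3(BJ)/def2-SVP against 18.1 kcal/mol at B3LYP-D3(BJ)/def2-TZVP, 4.8 kcal/mol apart; with the median added 18.1 kcal/mol, 0.0 kcal/mol apart: within the allowance. None of the 180 steps counted is this step.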